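At the reactant end of the path, before any bond has started to change, one neutral molecule stands alone, and the whole step as drawn is `CC[C@:3]1(C)[C:5](=O)[CH:2]=[C:4]1C>>CC/[C:3](C)=[C:4](/C)[CH:2]=[C:5]=O`. As drawn, from left to right, this step is an electrocyclic ring opening of a cyclobutenone to a vinylketene.

What does the reactant hold? Its ring counts four atoms, all of them carbon. Going round it, C3 is bonded to C5, C5 to C2, C2 to C4, and C4 back to C3. C5 is the carbonyl carbon, with its oxygen attached by a double bond. C2 and C4 share the carbon-carbon double bond of the ring.

Which groups sit on the reacting atoms? C3 carries an ethyl group and a methyl group, has no hydrogen, and is drawn as a stereocentre. C4 carries a methyl group. C2 carries a hydrogen, and it is the one ring atom that does. C5 carries the carbonyl oxygen and no carbon substituent outside the ring. The carbonyl group therefore stands directly next to the carbon with the ethyl and methyl groups, and the methyl-bearing C4 stands next to that same carbon on its other side.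

Which bond is lost? C5-C3 breaks. It is the one bond that breaks in this step, and no bond forms between atoms that were unbonded in the reactant.

What happens to the remaining bonds among the reacting atoms? C5-C2 rises to a double bond. C4-C3 rises to a double bond. C2-C4 drops to a single bond. The oxygen stays on C5 by its double bond.

What stands at the product end? An open chain runs from C3 through C4 and C2 to C5 and on to the oxygen, with a double bond, a single bond, a double bond and a double bond in turn. C5 now carries two double bonds, one to C2 and one to oxygen, and this is the ketene unit. The substituents stay where they were: the ethyl and methyl groups on C3, the methyl group on C4 and the hydrogen on C2. C3 is a stereocentre no longer, and the double bond between C3 and C4 is drawn with a defined geometry.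

A bond's progress is the share made of its change in Wiberg bond order from end to end of the path; the energies, electronic, in the gas phase, at B3LYP-D3(BJ)/def2-SVP, count from the minimum at the reactant end of the path. This step's barrier is 28.9 kcal/mol and its reaction energy +2.6 kcal/mol. At the saddle point C5-C3 measures 2.13 Å (bond order 0.39). At the saddle point the breaking bond has come 59% of its way; its class, 632 steps computed alike, has a median of 59%, with eight of ten from 56% to 63%: this step lies inside that span. Up to a reaction energy of -1.5 kcal/mol, their median, these steps make up the half with the lower reaction energies, with saddle points at a median of 58%; the other half at 60%: in this class the bonds have come less far at the saddle points of the steps with the lower reaction energies; this step is of the half with the higher reaction energies. Taken class by class, 87 classes computed alike: the classes' saddle points lie at a median of 27% in the third with the most downhill median reaction energies (-107.9 kcal/mol to -31.5 kcal/mol), 39% in the middle third, 51% in the third at the uphill end (-9.5 kcal/mol to +39.7 kcal/mol); this step's class, at -1.5 kcal/mol, belongs to the last third; for related steps textbooks know this direction, the more downhill the earlier the saddle point, as the Hammond postulate. On a next step of this step's class allow for 4 points to either side of the class's median: eight of ten or more of its steps lie within that; less far the lower that next step's reaction energy.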